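`[F:1][C:9][F:8].CCOC(C)(C)[C:2]#[CH:6]`

How do the atoms of this carbene and this alkyne end up joined, and which bonds are new?

Start with what sits at the reacting atoms in the drawing: C9 carries F1 and F8 and nothing else, C6 carries one hydrogen, and C2 carries a carbon bearing two methyl groups and an ethoxy group. The step as drawn is `[F:1][C:9][F:8].CCOC(C)(C)[C:2]#[CH:6]>>CCOC(C)(C)[C:2]1=[CH:6][C@:9]1([F:1])[F:8]`. The step drawn here, read from left to right, is an addition of a singlet carbene to an alkyne (a cyclopropene forms).

The left side holds two separate molecules. One is the carbene, the lone carbon C9 with its pair of fluorines. The other is an alkyne that is also an ether, with its triple bond between C6 and C2 at the end of the chain. The right side holds one molecule, made of all the atoms of both. Two bonds form, C9-C6 and C9-C2, and no drawn bond is gone. C6-C2, a triple bond on the left, is a double bond on the right. C9 has four neighbours on the product side: F1, F8, C6 and C2. The ring of the product has three atoms, and its double bond lies inside that ring. The carbon with the ethoxy group and the two methyl groups stands outside the ring, attached at C2.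

The two levels differ in how the energy is computed, not in the structures: the geometries are those of B3LYP-D3(BJ)/def2-SVP; the energies are electronic, in the gas phase; by reaction energy is meant the difference between the separate, relaxed molecules of the two sides. For this step the calculation gives a reaction energy of -54.8 kcal/mol at M06-2X/def2-TZVP and of -51.2 kcal/mol at ωB97M-V/def2-TZVP; that is a shift of +3.6 kcal/mol. In this class, with 239 steps counted, the same change of level shifts the reaction energy by +2.7 kcal/mol in the median, by +1.9 kcal/mol to +3.4 kcal/mol in eight of ten; this step is among those counted and lies over that span. Given a further step of the class, add 2.7 kcal/mol to its reaction energy at M06-2X/def2-TZVP to estimate the one at ωB97M-V/def2-TZVP, usually to within 0.8 kcal/mol, that span's farthest reach from its median; the margin is on the shift between the two levels alone, not on how accurate either level is. Worked on this step, -54.8 kcal/mol plus 2.7 kcal/mol makes -52.1 kcal/mol; the value computed at ωB97M-V/def2-TZVP is -51.2 kcal/mol, a gap of 0.9 kcal/mol, outside the margin.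

How often such an estimate holds was counted on some computed cases of the class; for further cases it may hold less often.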